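One bond has to be made and one broken in `CC(=O)[C:9]1=[CH:2][CH:3]=[CH:6][C@H:7]1[Si:5](C)(C)C>>CC(=O)[C@:9]1([Si:5](C)(C)C)[CH:2]=[CH:3][CH:6]=[CH:7]1`: Si5-C9 forms and Si5-C7 breaks. Both bonds end at the same silicon atom, which carries three methyl groups, and C7 and C9 are neighbours in a five-membered carbon ring, so the trimethylsilyl group passes from one ring carbon to the next. In the reactant as drawn, C7 is the saturated ring carbon: it holds one hydrogen and the silicon. C9 bears the acetyl group, and the two ring double bonds run from C9 to C2 and from C3 to C6. The product has its saturated position at C9, which holds the acetyl group and the silicon on one atom, while C7 keeps its hydrogen. Moving the silicon alone leaves C9 with five bonds and C7 with three, so the ring double bonds have to shift as well. C9-C2 drops to a single bond and C3-C6 drops to a single bond, while C2-C3 rises to a double bond and C7-C6 rises to a double bond. Seen from C7, the step replaces a bond to silicon with a ring double bond to C6; seen from C9, it replaces a ring double bond to C2 with a bond to silicon. The fifth ring bond stays single on both sides of the arrow, and each side has two ring double bonds.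

No structure was relaxed in a solvent: each number there rests on single points at the gas-phase geometries and is set against the gas phase; energies are electronic, at B3LYP-D3(BJ)/def2-SVP, the barrier counted from the minimum at the reactant end of the path; 0.5 kcal/mol or less counts as about the same. The calculation gives this silyl shift a barrier of 15.5 kcal/mol in the gas phase. The conductor-like model lowers the barrier by 0.1 kcal/mol in acetonitrile and leaves it unchanged to the tenth of a kcal/mol in toluene: both count as about the same as in the gas phase. The silicon atom keeps its three methyl groups on both sides of the arrow. SMD lowers the barrier by 0.1 kcal/mol in acetonitrile and raises it by 0.1 kcal/mol in toluene: both count as about the same as in the gas phase. The conductor-like model and SMD lie within 0.5 kcal/mol of each other in the barrier, for each solvent. The acetyl group on C9 keeps its carbon-oxygen double bond as drawn. By charge is meant the IAO charge. The labelled atoms as drawn are the silicon Si5 and the ring carbons C2, C3, C6, C7 and C9: Si5-C9 forms, Si5-C7 breaks, C9-C2 and C3-C6 drop to single bonds, and C2-C3 and C7-C6 rise to double bonds. At the transition state the labelled atoms bear about as much charge, signs aside, as at the reactant end of the path. Take 100 steps computed alike whose labelled atoms bear about as much charge, signs aside, at the transition state: acetonitrile in the conductor-like model lowers the barrier in 48 of them, leaves it about the same in 35 and raises it in 17; this step is among the 35 with about the same barrier; in SMD acetonitrile leaves this step's barrier about the same.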